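Which bonds have to be made and broken in `Fc1ccc([C:8]#[N+:3][O-:5])cc1.CO[C:6]#[C:4]C>>CO[c:6]1[c:8](-c2ccc(F)cc2)[n:3][o:5][c:4]1C`, and what barrier does this step carry?

The step drawn here, read from left to right, is a 1,3-dipolar cycloaddition of a nitrile oxide to an alkyne.

Two bonds form: C8-C6, a new carbon-carbon bond, and O5-C4, a new carbon-oxygen bond. The drawing breaks no bond outright; the bonds that give way are multiple bonds. C8-N3 drops from a triple to a double bond, and C6-C4 drops from a triple to a double bond.

The nitrile oxide supplies a chain of three atoms, C8, N3 and O5, and is neutral overall. C8 carries a para-fluorophenyl group, N3 carries a formal positive charge and O5 a formal negative charge. The alkyne has two different ends: C6 carries a methoxy group through its oxygen, and C4 carries a methyl group. The labels pair these ends with the ends of the chain, C6 with the carbon C8 and C4 with the oxygen O5.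

The product is an isoxazole, a ring of five atoms. C8 now bears the para-fluorophenyl group and is bonded to N3 and C6. C6 now bears the methoxy group and is bonded to C8 and C4. C4 now bears the methyl group and is bonded to C6 and O5. N3 and O5 carry no formal charge in this ring.

Counted from the complex of the two partners: electronic energies, gas phase, geometries from B3LYP-D3(BJ)/def2-SVP throughout. This step's barrier reads 18.7 kcal/mol at B3LYP-D3(BJ)/def2-SVP and 19.6 kcal/mol at B3LYP-D3(BJ)/def2-TZVP, a move by +0.9 kcal/mol. Over 37 steps of the class, computed alike, that change has a median of +0.3 kcal/mol; its middle eight tenths run from -0.3 kcal/mol to +0.9 kcal/mol: this step lies at the upper edge of that span. The class's median move, +0.3 kcal/mol, is slight, and the allowance is what counts; for a next step computed alike expect the barrier at B3LYP-D3(BJ)/def2-TZVP within 0.6 kcal/mol of its barrier at B3LYP-D3(BJ)/def2-SVP plus the class's median: for eight of ten or more of the counted steps the allowance was enough. The bare distance between this step's two barriers is 0.9 kcal/mol; adding the median gives 19.0 kcal/mol and leaves 0.6 kcal/mol: within the allowance. This step belongs to the 37 steps counted.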